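I start with the drawing: `C[C:4]#[N+:1][CH2-:9].C[C:8](C1CCC1)=[CH2:5]>>C[C:4]1=[N:1][CH2:9][CH2:5][C@@:8]1(C)C1CCC1`. On the left partner, C4 carries a methyl group and a triple bond to N1. N1 bears the positive charge. C9 is a methylene end with the negative charge, and it sits on N1. On the right partner, C8 carries a methyl group and a cyclobutyl ring. C5 is a bare methylene end, double-bonded to C8.

Now the changes. C4-C8 forms. C9-C5 forms. C8-C5 drops to a single bond. C8 ends up with four carbon neighbours. The product `CC1=NCC[C@@]1(C)C1CCC1` holds a five-membered ring with a carbon-nitrogen double bond in it.

The step drawn here, read from left to right, is a 1,3-dipolar cycloaddition of a nitrile ylide to an alkene.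

How high is the climb? The forecaster judged the dipole to be bent, high in energy and very reactive. The forecaster reasoned that the alkyl groups on C8 would add to the barrier at the forming C4-C8 bond.

And how far down does it go? The forecaster expected a strongly downhill step. The forecaster reasoned that a triple bond and a double bond would trade for two strong single bonds and a carbon-nitrogen double bond. It expected the charge-separated dipole to give up energy as well. It expected the quaternary centre at C8 to temper the release slightly.

I need an energy now: what follows is electronic energy at ωB97M-V/def2-TZVP on geometries from B3LYP-D3(BJ)/def2-SVP in the gas phase, with each barrier counted from the separated molecules, wherever nothing else is named. The calculation gives an 8.2 kcal/mol barrier at ωB97M-V/def2-TZVP//B3LYP-D3(BJ)/def2-SVP in the gas phase, in electronic energy, above the separated molecules. The blind forecast of 8.0 kcal/mol for the barrier in electronic energy above the separated molecules at ωB97M-V/def2-TZVP//B3LYP-D3(BJ)/def2-SVP in the gas phase proved 0.2 kcal/mol too low, which counts as a hit.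

I commit to that zero for a moment, then I move it. The partners also meet in a complex at the reactant end of the path. A second count gives a 12.6 kcal/mol barrier at ωB97M-V/def2-TZVP//B3LYP-D3(BJ)/def2-SVP in the gas phase, in electronic energy, above the complex of the two partners.

Next I step to the geometry's own level, and I ask how far apart the two zeros lie. Counted from the complex of the two partners the barrier in electronic energy at B3LYP-D3(BJ)/def2-SVP in the gas phase is 5.5 kcal/mol higher than counted from the separated molecules. One caution: in a basis of this size each partner borrows the other's basis functions once the two are close, which lowers the complex and the transition state by a few kcal/mol against the separated molecules (basis-set superposition).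

Now I keep the geometries and change the method. That is my next question, and I take it one method at a time.

With the saddle point and the minima on both sides kept as optimised at B3LYP-D3(BJ)/def2-SVP, the barrier in electronic energy above the separated molecules in the gas phase comes to 5.1 kcal/mol at B3LYP-D3(BJ)/def2-SVP, 12.3 kcal/mol at B3LYP/6-31G(d), 8.8 kcal/mol at M06-2X/def2-TZVP and 8.2 kcal/mol at ωB97M-V/def2-TZVP. I hold each method against the geometry's own level. With B3LYP-D3(BJ)/def2-SVP as the reference, B3LYP/6-31G(d)//B3LYP-D3(BJ)/def2-SVP gives a barrier, counted from the separated molecules, that is 7.2 kcal/mol higher, in electronic energy in the gas phase. With B3LYP-D3(BJ)/def2-SVP as the reference, M06-2X/def2-TZVP//B3LYP-D3(BJ)/def2-SVP gives a barrier, counted from the separated molecules, that is 3.7 kcal/mol higher, in electronic energy in the gas phase.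

One question is left: where does the step lead? The path ends at a reaction energy of -72.2 kcal/mol at ωB97M-V/def2-TZVP//B3LYP-D3(BJ)/def2-SVP in the gas phase, in electronic energy, between the minima at the two ends of the path. The calculation has a reaction energy of -64.0 kcal/mol at B3LYP-D3(BJ)/def2-SVP in the gas phase, in electronic energy, between the minima at the two ends of the path. I land on a reaction energy of -76.6 kcal/mol at ωB97M-V/def2-TZVP//B3LYP-D3(BJ)/def2-SVP in the gas phase, in electronic energy, between the separate, relaxed molecules of the two sides. The blind forecast of -62.0 kcal/mol for the reaction energy in electronic energy between the separate, relaxed molecules of the two sides at ωB97M-V/def2-TZVP//B3LYP-D3(BJ)/def2-SVP in the gas phase proved 14.6 kcal/mol too high.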